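In the reaction as drawn, `C[c:9]1[cH:3][cH:7]c(=O)o[cH:8]1.c1coc([C:4]#[CH:6])n1>>C[C:9]1=[CH:3][C@H:7]2C(=O)O[C@@H:8]1[CH:6]=[C:4]2c1ncco1`, a methyl group sits on C9 and an oxazole ring sits on C4. As drawn, from left to right, this step is a Diels-Alder reaction of a 2-pyrone with an alkyne.

Which atoms of the pyrone `C[c:9]1[cH:3][cH:7]c(=O)o[cH:8]1` take part? Its ring of six holds one oxygen, a carbonyl carbon and four other carbons, which run in the order C7, C3, C9, C8. C7 bears a hydrogen and stands next to the carbonyl carbon. C8 bears a hydrogen and stands next to the ring oxygen. C3 bears a hydrogen. C9 carries the methyl group and is bonded to C8.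

What does the alkyne `[CH:6]#[C:4]c1ncco1` bring? Its two carbons are C4 and C6, joined by a triple bond. C6 is the terminal carbon and bears a hydrogen. C4 bears the oxazole ring, through the ring carbon that lies between the ring oxygen and the ring nitrogen.

Which bonds form? Two: C7-C4 forms and C8-C6 forms. The pyrone carbon beside the carbonyl carbon is bonded to the alkyne carbon that bears the oxazole ring, and the pyrone carbon beside the ring oxygen is bonded to the terminal carbon.

Which bonds change order? C3-C9 rises to a double bond. C7-C3 drops to a single bond, and C9-C8 drops to a single bond. C4-C6, triple in the alkyne, drops to a double bond.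

What is new in the product `C[C:9]1=[CH:3][C@H:7]2C(=O)O[C@@H:8]1[CH:6]=[C:4]2c1ncco1`? A ring of six carbons now runs through C7, C3, C9, C8, C6 and C4, with double bonds at C3-C9 and C4-C6. The carbonyl carbon and the ring oxygen form a bridge of two atoms between C7 and C8, and each of these two bridgeheads bears one hydrogen. C9 bears the methyl group, C4 the oxazole ring, and C3 and C6 one hydrogen each.

B3LYP-D3(BJ)/def2-SVP, gas phase, for energies, geometries and harmonic frequencies alike; in this class two molecules meet at the saddle point, and both barriers count from the separated molecules. The energy that vibrations keep at absolute zero, the zero-point energy, differs between starting point and saddle point: that difference is added. In electronic energy 16.1 kcal/mol, with zero-point energy 16.6 kcal/mol: this reaction's correction comes to +0.5 kcal/mol. 157 reactions of the class are counted: their median correction is +0.7 kcal/mol, and four of five run from +0.5 kcal/mol to +1.0 kcal/mol. Among these reactions a correction of +0.7 kcal/mol brought the electronic barrier to the one with zero-point energy, within a margin of 0.3 kcal/mol, in at least four cases in five. For this reaction the sum is 16.8 kcal/mol, the computed barrier 16.6 kcal/mol: a gap of 0.2 kcal/mol, inside the margin.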